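`c1coc([C+]([CH:9]=[CH2:8])[CH:7]=[CH2:5])c1>>c1coc(C2=[CH:7][CH2:5][CH2:8][CH+:9]2)c1`

`c1cc([C+]([CH:9]=[CH2:8])[CH:7]=[CH2:5])co1>>c1cc(C2=[CH:7][CH2:5][CH2:8][CH+:9]2)co1`

As drawn, from left to right, either reaction is a 4 pi electrocyclic ring closure of a pentadienyl cation.

What stays the same in both reactions is the reacting chain. In the 2-furyl member and the 3-furyl member alike, a central carbon carries the formal positive charge and three groups: a furan ring, a vinyl arm made of C9 and C8, and a vinyl arm made of C7 and C5. Each arm is drawn with a double bond between its two carbons. The two arm ends join: C8-C5 forms. No bond breaks outright as drawn. In the same step, C8-C9 drops to a single bond and C7-C5 drops to a single bond. The central carbon takes up a double bond to C7.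

The one change from member to member lies in the furan ring. In the 2-furyl member, the ring carbon bonded to the central carbon is next to the ring oxygen. In the 3-furyl member, one ring carbon stands between that attachment point and the ring oxygen. In both, the group sits on the central carbon, a neighbour of C7 and C9, and on neither end of the new bond.

Each product holds a five-membered carbocycle. Its atoms are the central carbon, C7, C5, C8 and C9, with the formal positive charge on C9. The furan ring stays on the central carbon.

Every barrier below is an electronic energy in the gas phase; which barrier is the lower is said only for gaps over 1.0 kcal/mol; either member's barrier starts from the reactant at its lowest located minimum; the energies at both levels rest on the geometries optimised at B3LYP-D3(BJ)/def2-SVP.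

At M06-2X/def2-TZVP, the 2-furyl member has a barrier of 18.3 kcal/mol and the 3-furyl member one of 15.2 kcal/mol, a gap of 3.1 kcal/mol with the 3-furyl member as the lower.

The 2-furyl member comes to a barrier of 17.2 kcal/mol at ωB97M-V/def2-TZVP, the 3-furyl member to one of 14.3 kcal/mol; between the two lies a gap of 2.9 kcal/mol, the 3-furyl member being the lower.

From M06-2X/def2-TZVP to ωB97M-V/def2-TZVP the 2-furyl member's barrier moves by -1.1 kcal/mol and the 3-furyl member's by -0.9 kcal/mol; the gap between the two, counted as the 3-furyl member's barrier less the 2-furyl member's, changes from -3.1 kcal/mol to -2.9 kcal/mol, by 0.2 kcal/mol.

For the 44 pairs counted in this class, which 31 reactions make up, 0.9 kcal/mol is the median size of a barrier's move and 0.2 kcal/mol that of a gap's; eight of ten gaps move by 0.4 kcal/mol or less; among the 39 pairs with a called gap at M06-2X/def2-TZVP the order is the same at ωB97M-V/def2-TZVP for 37, the other way round for none and too close to call for 2; the count takes in this pair too.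

As for a further pair of this class, carry the gap over from M06-2X/def2-TZVP to ωB97M-V/def2-TZVP unchanged and allow 0.4 kcal/mol, which covers eight cases of ten; a single barrier is another matter: its median move, 0.9 kcal/mol, is at least twice the gap's, 0.2 kcal/mol; none of these numbers says how accurate either level is.

This pair's own move of the gap, 0.2 kcal/mol, lies within the 0.4 kcal/mol that covers eight cases of ten; and the order stands: the lower barrier is the 3-furyl member's at M06-2X/def2-TZVP and at ωB97M-V/def2-TZVP.

How often such an estimate holds was counted on some computed cases of the class; for further cases it may hold less often.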